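Both reactants, `CC(C)[C@@H](C)[c:8]1[n:6][s:5][c:3](=O)[o:7]1` and `COC(OC)[C@H](C)[c:8]1[n:6][s:5][c:3](=O)[o:7]1`, are built on the same five-membered ring. In it, C8 is bonded to N6 and O7, N6 to S5, and C3 to S5 and O7, and C3 also carries a carbonyl oxygen. The reaction takes this ring apart: C8-O7 breaks, S5-C3 breaks, and carbon dioxide leaves with C3 and O7. The remainder keeps C8, N6 and S5 in a chain.

Where does the change sit? C8 bears a stereogenic carbon with a methyl group, and that carbon holds the group that differs: isopropyl in one member, dimethoxymethyl in the other. Neither group stands on a reacting atom. Each is attached two bonds away from C8.

What should such a group do to the barrier? The forecaster reasoned that electron donation toward C8 would ease the step and that inductive withdrawal would slightly disfavour it. It judged the two oxygens to make the dimethoxymethyl group a mild acceptor, and it expected a slightly raised barrier for that member. The forecaster also reasoned that a methoxy oxygen might stabilise the dimethoxymethyl reactant through contacts that would be partly lost as the ring opened. The forecaster concluded that the two barriers would lie close together, with the isopropyl member slightly below the other.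

Unless something else is named, an energy here is an electronic energy at ωB97M-V/def2-TZVP on geometries from B3LYP-D3(BJ)/def2-SVP in the gas phase, and a barrier is counted from the reactant at its lowest located minimum. On the order of the two members: the blind forecast that the isopropyl member would have the lower barrier does not hold: the barrier in electronic energy above the reactant at its lowest located minimum at ωB97M-V/def2-TZVP//B3LYP-D3(BJ)/def2-SVP in the gas phase for the dimethoxymethyl member, 37.4 kcal/mol, is lower than that for the isopropyl member, 38.5 kcal/mol. The blind forecast of 1.2 kcal/mol for the gap by which the isopropyl member would lie below the other, both barriers taken in electronic energy above the reactant at its lowest located minimum at ωB97M-V/def2-TZVP//B3LYP-D3(BJ)/def2-SVP in the gas phase, came out 2.3 kcal/mol too large. In the calculation, the barrier in electronic energy above the reactant at its lowest located minimum at ωB97M-V/def2-TZVP//B3LYP-D3(BJ)/def2-SVP in the gas phase of the isopropyl member lies 1.1 kcal/mol above that of the dimethoxymethyl member.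

What happens to the two breaking bonds at each saddle point? The bond orders are of Wiberg's kind, in the IAO basis and the charges are IAO charges, at B3LYP-D3(BJ)/def2-SVP. C8-O7 ends on the ring carbon that carries the changed side chain, and S5-C3 joins the two ring atoms that are not bonded to C8. Taking the isopropyl member, C8-O7 is further along than S5-C3 at the transition state of the isopropyl member. Turning to the dimethoxymethyl group, C8-O7 is further along than S5-C3 at the transition state of the dimethoxymethyl member.

Where on the path do the two saddle points stand? The transition state is late in both members.

How do the two members compare, bond by bond and atom by atom, at that point? The two members are about the same in the share of its change in bond order that C8-O7 has made, the share of its change in bond order that S5-C3 has made, the charge on C8, the charge on S5, the charge on C3 and the charge on O7, all at the transition state.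

Where does the step end? On each side of the arrow stand the ring on the left, and carbon dioxide with the chain of C8, N6 and S5 on the right. The reaction energy in electronic energy between the separate, relaxed molecules of the two sides at ωB97M-V/def2-TZVP//B3LYP-D3(BJ)/def2-SVP in the gas phase for the dimethoxymethyl member, 21.3 kcal/mol, and that for the isopropyl member, 20.9 kcal/mol, are about the same.

And on the geometries' own footing? The calculation comes to a barrier for the isopropyl member of 32.0 kcal/mol in electronic energy above the reactant at its lowest located minimum at B3LYP-D3(BJ)/def2-SVP in the gas phase, and next to it stands a barrier for the dimethoxymethyl member of 31.0 kcal/mol in electronic energy above the reactant at its lowest located minimum at B3LYP-D3(BJ)/def2-SVP in the gas phase.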